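I look at what sits on the reacting atoms. The step as drawn is `COC(=O)Oc1cccc([C:4]#[N+:7][S-:6])c1.Cl[C:9]#[CH:8]>>COC(=O)Oc1cccc(-[c:4]2[n:7][s:6][c:9](Cl)[cH:8]2)c1`. C4 carries the aryl ring, and that ring holds the carbonate group in the meta position. C4 is bonded to N7, and N7 is bonded to S6. On the alkyne, C9 carries the chlorine and C8 carries a hydrogen. I pair the ends now: C4-C8 forms, and S6-C9 forms.

As drawn, from left to right, this step is a 1,3-dipolar cycloaddition of a nitrile sulfide to an alkyne.

How high is the climb? The forecaster judged the dipole fragile and high in energy, and it reasoned that the dipole would react readily. The forecaster thought the chlorine would activate the alkyne moderately. It reasoned that the aryl group would stabilize the reactant and raise the barrier slightly. The forecaster argued that bending the linear alkyne would add to the barrier. The forecaster expected a downhill reaction, with two new sigma bonds and an aromatic ring formed from a labile dipole.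

I fix my terms before I write any energy: what follows is electronic energy at ωB97M-V/def2-TZVP on geometries from B3LYP-D3(BJ)/def2-SVP in the gas phase wherever nothing else is named, with each barrier counted from the separated molecules. The calculation gives a barrier in electronic energy above the separated molecules at ωB97M-V/def2-TZVP//B3LYP-D3(BJ)/def2-SVP in the gas phase that comes to 11.2 kcal/mol. The blind forecast of 14.0 kcal/mol for the barrier in electronic energy above the separated molecules at ωB97M-V/def2-TZVP//B3LYP-D3(BJ)/def2-SVP in the gas phase came out 2.8 kcal/mol too high.

That is one number for this saddle point. I go through the other kinds of energy one at a time. Zero-point energy is the vibrational energy that a molecule keeps even in its lowest state. With that term included, I have a barrier in electronic energy with zero-point energy above the separated molecules at ωB97M-V/def2-TZVP//B3LYP-D3(BJ)/def2-SVP in the gas phase that comes to 11.6 kcal/mol. For enthalpy I write down a barrier in enthalpy above the separated molecules at ωB97M-V/def2-TZVP//B3LYP-D3(BJ)/def2-SVP in the gas phase that comes to 11.2 kcal/mol. Free energy comes next, and I note a barrier in free energy (harmonic, 1 atm) above the separated molecules at ωB97M-V/def2-TZVP//B3LYP-D3(BJ)/def2-SVP in the gas phase that comes to 22.7 kcal/mol. The low modes are the next thing I treat, and I arrive at a barrier in free energy (low modes after Grimme, 1 atm) above the separated molecules at ωB97M-V/def2-TZVP//B3LYP-D3(BJ)/def2-SVP in the gas phase that comes to 23.3 kcal/mol. I return to the harmonic modes for the standard state and record a barrier in free energy (harmonic, 1 M) above the separated molecules at ωB97M-V/def2-TZVP//B3LYP-D3(BJ)/def2-SVP in the gas phase that comes to 20.8 kcal/mol. With both treatments in place, I settle on a barrier in free energy (low modes after Grimme, 1 M) above the separated molecules at ωB97M-V/def2-TZVP//B3LYP-D3(BJ)/def2-SVP in the gas phase that comes to 21.4 kcal/mol.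

Now the starting point of the count. The two partners can also sit together as a complex, and I can count from there. From that complex I get a barrier in electronic energy above the complex of the two partners at ωB97M-V/def2-TZVP//B3LYP-D3(BJ)/def2-SVP in the gas phase that comes to 17.2 kcal/mol. In free energy I write a barrier in free energy (low modes after Grimme, 1 M) above the complex of the two partners at ωB97M-V/def2-TZVP//B3LYP-D3(BJ)/def2-SVP in the gas phase that comes to 17.9 kcal/mol.

Last, I ask where the step leads. The path ends with a -85.1 kcal/mol reaction energy in electronic energy between the minima at the two ends of the path at ωB97M-V/def2-TZVP//B3LYP-D3(BJ)/def2-SVP in the gas phase. The geometry method shows a -76.8 kcal/mol reaction energy in electronic energy between the minima at the two ends of the path at B3LYP-D3(BJ)/def2-SVP in the gas phase. The whole step shows a -91.2 kcal/mol reaction energy in electronic energy between the separate, relaxed molecules of the two sides at ωB97M-V/def2-TZVP//B3LYP-D3(BJ)/def2-SVP in the gas phase. The blind forecast of -60.0 kcal/mol for the reaction energy in electronic energy between the separate, relaxed molecules of the two sides at ωB97M-V/def2-TZVP//B3LYP-D3(BJ)/def2-SVP in the gas phase came out 31.2 kcal/mol too high.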